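Groups at the reacting atoms, read straight off the drawing: `Clc1ccccc1[C:5]#[N+:3][O-:1].COC(=O)[C:8]#[C:4]C(F)(F)F>>COC(=O)[c:8]1[o:1][n:3][c:5](-c2ccccc2Cl)[c:4]1C(F)(F)F`. The step drawn here, read from left to right, is a 1,3-dipolar cycloaddition of a nitrile oxide to an alkyne.

Notes to self, one molecule at a time. In the nitrile oxide the chain runs C5, N3, O1. C5 is triple-bonded to N3, N3 carries the formal plus charge, and O1 carries the formal minus charge and is bonded to N3 alone. C5 has one substituent, an aryl ring. That ring is a benzene ring with a chlorine on the carbon next to the point of attachment, so one ortho position is taken and the other still bears hydrogen.

The alkyne is C8 triple-bonded to C4, and neither end carries a hydrogen. C8 bears a methyl ester group, attached through its carbonyl carbon. C4 bears a trifluoromethyl group. The two ends of the alkyne carry different groups, so there are two ways of pairing them with the ends of the nitrile oxide. The pairing drawn here is O1 with C8 and C5 with C4.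

Two bonds form: C5-C4 and O1-C8. No bond breaks. The triple bond C5-N3 drops to a double bond, and so does the triple bond C4-C8, reading the product with localised bonds. N3-O1 is drawn as a single bond on both sides. At the saddle point O1, N3, C5, C4 and C8 form a ring of five atoms.

What is new in the product is the neutral isoxazole ring: C8 now bears O1 and the ester group, C4 bears the trifluoromethyl group between C8 and C5, and C5 bears the aryl ring.

Counted from the separated molecules; in this class two molecules meet at the saddle point; all at B3LYP-D3(BJ)/def2-SVP in the gas phase, the geometries and harmonic frequencies too. Added here is the change in zero-point energy, the energy that a molecule's vibrations keep even at absolute zero. This reaction's barrier: 4.9 kcal/mol in electronic energy, 5.3 kcal/mol with zero-point energy; the correction is +0.4 kcal/mol. 118 reactions of the class are counted: their median correction is +0.6 kcal/mol, and four of five run from +0.3 kcal/mol to +1.0 kcal/mol. What to try on a further reaction of the class: add 0.6 kcal/mol, allow a margin of 0.4 kcal/mol; at least four cases in five stayed inside that. 4.9 kcal/mol plus 0.6 kcal/mol makes 5.5 kcal/mol; computed: 5.3 kcal/mol; the gap, 0.2 kcal/mol, lies inside the margin.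

How often such an estimate holds was counted on some computed cases of the class; for further cases it may hold less often.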